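Question: which bonds change in the step `CC(=O)[N-:6]/[N+:2](C)=[N:9]/C.COC[CH:5]=[CH2:4]>>COC[C@H:5]1[N:9](C)[N:2](C)[N:6](C(C)=O)[CH2:4]1`, and how far apart do two calculations put its barrier?

In `CC(=O)[N-:6]/[N+:2](C)=[N:9]/C` an acetyl group sits on N6 through its carbonyl carbon, and one methyl group each sits on N2 and N9. In `COC[CH:5]=[CH2:4]` a methoxymethyl group sits on C5 through its methylene carbon, with the ether oxygen one atom further out, and C4 is a bare methylene end carrying two hydrogens. The step drawn here, read from left to right, is a 1,3-dipolar cycloaddition of an azimine to an alkene.

The three nitrogens form an open chain with N2 in the middle. N2 carries the formal positive charge, N6 carries the formal negative charge, and N9 is neutral and doubly bonded to N2. The ends of that chain are N6 and N9, and the ends of the alkene are C4 and C5. Two bonds form in the step: N9-C5 joins the methyl-bearing end of the chain to the substituted alkene carbon, and N6-C4 joins the acetyl-bearing end to the methylene end. N9-N2 drops to a single bond, and C5-C4 drops to a single bond. No atom leaves either molecule. The product `COC[C@@H:5]1[CH2:4][N:6](C(C)=O)[N:2](C)[N:9]1C` holds a new five-membered ring of three nitrogens in a row and two carbons, with every ring bond single and both formal charges gone. C5 now bears one hydrogen and the methoxymethyl group and is a stereocentre, C4 bears two hydrogens, N6 bears the acetyl group, and N2 and N9 each bear a methyl group.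

Gas phase, electronic energies, barriers from the separated molecules; the geometries come from B3LYP-D3(BJ)/def2-SVP. -0.4 kcal/mol: by so much this step's barrier moves from M06-2X/def2-TZVP, 12.5 kcal/mol, to ωB97M-V/def2-TZVP, 12.1 kcal/mol. The 154 steps of its class computed alike show -0.6 kcal/mol in the median for that change, eight of ten between -1.4 kcal/mol and +0.2 kcal/mol: this step lies inside that span. What to allow for on a next step of this class computed alike: 0.8 kcal/mol around the barrier at M06-2X/def2-TZVP with the class's median added, as in eight of ten or more of these steps. Tried on this step: 11.9 kcal/mol expected, 12.1 kcal/mol found at ωB97M-V/def2-TZVP: off by 0.2 kcal/mol, inside the allowance.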